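Which bonds change in the step `CC(=O)[N-:6]/[N+:7](C)=[N:9]/C.c1coc([C:5]#[CH:8])n1>>CC(=O)[N:6]1[N:7](C)[N:9](C)[C:5](c2ncco2)=[CH:8]1`, and how far does its barrier depend on the method of calculation?

An acetyl group sits on N6 of the azimine `C/[N:9]=[N+:7](\C)[N-:6]C(C)=O`, and N6 also carries the formal negative charge. A methyl group sits on N7, which carries the formal positive charge, and another methyl group sits on N9. The three nitrogens form an open chain in the order N6, N7, N9, with a double bond drawn between N7 and N9. The alkyne `[CH:8]#[C:5]c1ncco1` is terminal: C8 bears a hydrogen, and C5 bears an oxazole ring, attached through the ring carbon that lies between the ring oxygen and the ring nitrogen. As drawn, from left to right, this step is a 1,3-dipolar cycloaddition of an azimine to an alkyne.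

The two end atoms of the nitrogen chain, N6 and N9, are the atoms that bond to the alkyne. Two bonds form. N9-C5 joins the methyl-bearing end of the chain to the oxazole-bearing alkyne carbon, and N6-C8 joins the acetyl-bearing end to the hydrogen-bearing alkyne carbon. N9-N7 drops to a single bond, and C5-C8 drops from a triple to a double bond. The product `CC(=O)[N:6]1[CH:8]=[C:5](c2ncco2)[N:9](C)[N:7]1C` is a neutral five-membered ring of three nitrogens and two carbons, and the two formal charges of the azimine are gone. N6 now bears the acetyl group and C8 as its new neighbour, while N9 bears its methyl group and C5 as its new neighbour.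

The geometries come from B3LYP-D3(BJ)/def2-SVP; the barriers, electronic energies in the gas phase, count from the separated molecules. From M06-2X/def2-TZVP to ωB97M-V/def2-TZVP this step's barrier goes from 10.9 kcal/mol to 10.4 kcal/mol: by -0.5 kcal/mol. In its class, 255 steps computed alike, the same change comes to -0.9 kcal/mol in the median and to between -1.7 kcal/mol and -0.2 kcal/mol in eight of ten: this step lies inside that span. A next step of this class computed alike: its barrier at M06-2X/def2-TZVP plus the class's median, give or take 0.8 kcal/mol, is what to expect at ωB97M-V/def2-TZVP: it held in eight of ten or more of these steps. On this step itself 10.9 kcal/mol with the median added gives 10.0 kcal/mol, 0.4 kcal/mol from the 10.4 kcal/mol at ωB97M-V/def2-TZVP: within that allowance.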